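Which bonds, named by their atom labels, have to be made and broken in `[H]/N=[CH:1]\[O:3][CH:5](CC)[C:4](N)=O>>[H]/N=[CH:1]/[C:4](N)=O.CC[CH:5]=[O:3]`? In this step a carbon-carbon bond forms, a carbon-carbon bond breaks, a carbon-oxygen bond breaks and a carbon-oxygen single bond becomes a double bond; the steps of its class, steps that start from one molecule, taken from two public data sets and computed anew, all share this pattern of bonds between the same elements. The sorting looks at the changing bonds and at which of them share an atom, at nothing beyond in the molecule; the members hold up to 10 non-hydrogen atoms.

C4-C1 has to be made, C5-C4 and O3-C1 have to be broken, and C5-O3 rises to a double bond. The reactant is one open-chain molecule, and the reacting atoms lie along it in the order C1, O3, C5, C4. C1 and C4 stand at the two ends of this run, with no bond between them. C1 is the carbon of an imine group: it bears one hydrogen, a double bond to a nitrogen that carries a hydrogen, and a single bond to O3. O3 is an ether-type oxygen joining C1 to C5. C5 bears one hydrogen, an ethyl group, O3 and C4. C4 is the carbon of a primary amide group: it bears the amino nitrogen, the carbonyl oxygen and C5. At the saddle point these four reacting atoms form a ring of four atoms. Two molecules result: an imine amide, in which C1 now bears C4, and propanal, in which C5 now bears a double bond to O3.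

The two barriers are taken from the minimum at the reactant end of the path; one level serves throughout, B3LYP-D3(BJ)/def2-SVP in the gas phase, for geometries and harmonic frequencies too; in this class one molecule passes through the saddle point. The zero-point energy is the vibrational energy left at absolute zero; the saddle point's share less the starting point's is added to the electronic barrier. For this step the calculation gives 83.9 kcal/mol in electronic energy and 80.5 kcal/mol with zero-point energy: its correction is -3.4 kcal/mol. Among 101 steps of this class the correction runs from -4.4 kcal/mol to -2.2 kcal/mol in four cases of five, with -3.2 kcal/mol as its median; the step told here lies inside that range. The rule to carry over: electronic barrier less 3.2 kcal/mol gives the barrier with zero-point energy, within 1.2 kcal/mol for at least four in five counted steps. Here: 80.7 kcal/mol with the median correction, 80.5 kcal/mol by the calculation: 0.2 kcal/mol apart, inside the margin.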